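`COC(=O)[N-:9]/[N+:3](C)=[N:7]/C.Br[C:6]#[CH:2]>>COC(=O)[N:9]1[N:3](C)[N:7](C)[C:6](Br)=[CH:2]1`

`COC(=O)[N-:9]/[N+:3](C)=[N:7]/C.FC(F)(F)[C:6]#[CH:2]>>COC(=O)[N:9]1[N:3](C)[N:7](C)[C:6](C(F)(F)F)=[CH:2]1`

Read from left to right, both reactions drawn here are of one class: each is a 1,3-dipolar cycloaddition of an azimine to an alkyne.

The single change between the two structures is the group on C6: a bromine atom in the bromo member, a trifluoromethyl group in the trifluoromethyl member. Everything else in the two drawings is the same, and one description serves for both. The azimine is an open chain of three nitrogens. N9 carries a formal negative charge and a methoxycarbonyl group, N3 carries a formal positive charge and a methyl group, and N7 carries a methyl group and is double-bonded to N3. The other partner is a terminal alkyne: C6 and C2 are joined by a triple bond, and C2 carries a hydrogen. Two bonds form, N7-C6 and N9-C2, and these tie the ends of the nitrogen chain to the two alkyne carbons. No bond breaks. N7-N3, double in the azimine, is a single bond in the product, and C6-C2, triple in the alkyne, is a double bond there. The changed group is attached directly to C6, an atom that takes one of the new bonds. The products are neutral five-membered rings made of N9, N3, N7, C6 and C2, with three nitrogens in a row and a carbon-carbon double bond. Each ring has the methoxycarbonyl group on N9, a methyl group on each of N3 and N7, a hydrogen on C2, and the bromine atom or the trifluoromethyl group on C6.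

The energies at both levels rest on the geometries optimised at B3LYP-D3(BJ)/def2-SVP; a gap is called only where it is larger than 1.0 kcal/mol; the kind of energy and the medium stay the same throughout: electronic energy, in the gas phase; both members' barriers are counted from the separated molecules.

At M06-2X/def2-TZVP the barrier is 11.7 kcal/mol for the bromo member and 6.7 kcal/mol for the trifluoromethyl member: the two lie 5.0 kcal/mol apart, and the trifluoromethyl member has the lower barrier.

At ωB97M-V/def2-TZVP the calculation gives 10.7 kcal/mol for the bromo member and 6.0 kcal/mol for the trifluoromethyl member: the trifluoromethyl member has the lower one, by 4.7 kcal/mol.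

Going from M06-2X/def2-TZVP to ωB97M-V/def2-TZVP, the barrier of the bromo member moves by -1.0 kcal/mol, that of the trifluoromethyl member by -0.7 kcal/mol; the trifluoromethyl member's barrier less the bromo member's makes a gap of -5.0 kcal/mol before the change and of -4.7 kcal/mol after, a move of 0.3 kcal/mol.

Over 570 counted pairs, made of 377 reactions of this class, a gap moves by 0.4 kcal/mol in the median where a barrier moves by 1.0 kcal/mol (sizes alone), and by 0.8 kcal/mol or less in eight pairs of ten; among the 402 pairs with a called gap at M06-2X/def2-TZVP the order is the same at ωB97M-V/def2-TZVP for 358, the other way round for none and too close to call for 44; the count holds this pair too.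

When a further pair of the class is taken up, the gap at ωB97M-V/def2-TZVP is estimated as the gap at M06-2X/def2-TZVP, plus or minus 0.8 kcal/mol in eight cases of ten; a single barrier is another matter: its median move, 1.0 kcal/mol, is at least twice the gap's, 0.4 kcal/mol; none of these numbers says how accurate either level is.

Here the gap moves by 0.3 kcal/mol and so lies within the 0.8 kcal/mol that eight of ten keep; and the order stands: the lower barrier is the trifluoromethyl member's at M06-2X/def2-TZVP and at ωB97M-V/def2-TZVP.

How often such an estimate holds was counted on some computed cases of the class; for further cases it may hold less often.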